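Notes on one methyl shift, seen in two members. Start with the structures: the hydrogen member goes from `C[C-:7](C)/[NH+:2]=[CH:9]\[N:6](C)[CH3:4]` to `C/[N:6]=[CH:9]/[NH:2][C:7](C)(C)[CH3:4]`, and the amino member goes from `C[C-:7](C)/[NH+:2]=[C:9](/N)[N:6](C)[CH3:4]` to `C/[N:6]=[C:9](\N)[NH:2][C:7](C)(C)[CH3:4]`. In both, C7 carries the formal negative charge and two methyl groups beside its bond to N2. N2 carries one hydrogen and the formal positive charge, and it is double-bonded to C9. C9 links N2 to N6, and N6 carries two methyl groups, one of which is C4. The methyl carbon C4 moves from N6 to C7: C4-N6 breaks, C7-C4 forms, N2-C9 drops to a single bond, and C9-N6 rises to a double bond.

The one change sits on C9: a hydrogen in one member, an amino group in the other. That group stands on neither end of the shift. C9 is bonded to N6, the atom that loses C4, and to N2, the neighbour of C7.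

The forecaster reasoned that the amino group would spread the positive charge over one further nitrogen and stabilize the charged reactant. It expected that stabilization to be largely gone at the transition state. The forecaster concluded that the amino group would lower the reactant by more than the transition state, and the barrier should rise. The forecaster argued that a more basic N6 would also be a more reluctant leaving group. The forecaster inferred that the hydrogen member would have the lower barrier, and it guessed a size for the gap.

Barriers are counted from the minimum at the reactant end of the path; unless something else is named they are given in electronic energy, in the gas phase, at ωB97M-V/def2-TZVP//B3LYP-D3(BJ)/def2-SVP. The blind forecast that the hydrogen member would have the lower barrier does not hold: the barrier in electronic energy above the minimum at the reactant end of the path at ωB97M-V/def2-TZVP//B3LYP-D3(BJ)/def2-SVP in the gas phase for the amino member, 33.3 kcal/mol, is lower than that for the hydrogen member, 37.3 kcal/mol. On the size of the gap, the blind forecast of 2.5 kcal/mol for the gap by which the hydrogen member would lie below the other, both barriers taken in electronic energy above the minimum at the reactant end of the path at ωB97M-V/def2-TZVP//B3LYP-D3(BJ)/def2-SVP in the gas phase, came out 6.5 kcal/mol too large. With the amino group in place of the hydrogen on C9, the barrier in electronic energy above the minimum at the reactant end of the path at ωB97M-V/def2-TZVP//B3LYP-D3(BJ)/def2-SVP in the gas phase of the amino member lies 4.0 kcal/mol below that of the hydrogen member.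

Now to the two transition states, with the same questions put to each. The bond orders are of Wiberg's kind, in the IAO basis and the charges are IAO charges, at B3LYP-D3(BJ)/def2-SVP. Along the path, the transition state is central in both members. The bonds to ask about are C7-C4 and C4-N6, the pair that carries the methyl across, and then comes N6, the atom bonded to C9. The two members are about the same in the mean share of their change in bond order that the two forming and breaking bonds have made, the charge on N6 and the synchronicity, all at the transition state.

That leaves the two carbons at the ends of the forming bond. On C7, the atom that takes up the methyl, the charge on C7 at the transition state of the hydrogen member, 0.02 e, is more positive than that at the transition state of the amino member, -0.05 e. For C4 itself, the carbon in transit, the charge on C4 at the transition state of the amino member, -0.33 e, is more positive than that at the transition state of the hydrogen member, -0.39 e. As for where the step ends, the reaction energy in electronic energy between the minima at the two ends of the path at ωB97M-V/def2-TZVP//B3LYP-D3(BJ)/def2-SVP in the gas phase for the amino member, -65.5 kcal/mol, is lower than that for the hydrogen member, -56.7 kcal/mol.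

Which way does the charge on C4 go with the barrier in this pair?

In this pair the lower barrier in electronic energy above the minimum at the reactant end of the path at ωB97M-V/def2-TZVP//B3LYP-D3(BJ)/def2-SVP in the gas phase goes with the less negative charge on C4 at the transition state.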